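Student: how close can somebody come to the barrier and the transition state of this methyl shift from the drawings alone?

Let us begin with what the forecaster could see, and what not. It had the two structures, the list of bonds that change, the method and the medium. It had no energy, no length and no bond order from the calculation.

The reactant is `[H]/N=[N+:9](/[C:4]([NH-:8])=[CH2:1])[CH3:7]` and the product is `[H]/N=[N:9]/[C:4]([NH:8][CH3:7])=[CH2:1]`. As drawn, N9 bears a formal positive charge and carries the methyl carbon C7. N8 bears a formal negative charge. Both nitrogens are bonded to C4, which also holds the methylene carbon C1. In the step C7-N9 breaks and C7-N8 forms, and the product is drawn without formal charges.

Now the reasoning. The forecaster pictured the methyl carbon bonded partly to both nitrogens at once. It reasoned that two nitrogens fixed on the same carbon would force a bent angle at C7, and that this bend would cost energy. Against that cost the forecaster reasoned that moving the methyl group would cancel both formal charges, so the step should release a great deal of energy. It thought that the anionic nitrogen would attack readily and that the methyl group on the cationic nitrogen would be easy to take over. From so strong a driving force the forecaster expected a transition state close to the reactant. The breaking bond should then be stretched only somewhat, and the forming bond should still be long. The forecaster concluded that what remained of the barrier would come from the bent arrangement at C7, and that the step would be demanding yet accessible.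

Then the calculation, starting with geometry. At the start of the step the optimised structure has C7-N9 measuring 1.46 Å at the reactant end of the path. At the saddle point the same bond appears with C7-N9 measuring 2.05 Å at the transition state. On this breaking bond, the forecast of 1.88 Å for C7-N9 is 0.17 Å shorter than the calculated value. The other nitrogen is the next to look at, and the saddle point has C7-N8 measuring 2.24 Å. The forecast of 2.08 Å for C7-N8 is 0.16 Å shorter than the calculated value. When the step is over, the new bond is found with C7-N8 measuring 1.45 Å at the product end of the path. The vibration that carries the molecule across the saddle point has a single imaginary frequency of 542i cm-1.

How far have the two bonds come at that point? A word on terms is needed here: by bond order is meant the Wiberg bond order in the IAO basis, by charge the IAO charge, at B3LYP-D3(BJ)/def2-SVP. In these terms, C7-N9 stands at 56% of its change in bond order at the transition state, and C7-N8 stands at 39% of its change in bond order. Across both bonds, on average the two forming and breaking bonds stand at 47% of their change in bond order. As to where the saddle point lies along the path, the blind forecast that the transition state would be early does not hold: the saddle point is central.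

What remains is the height. The convention for the energies is this: unless something else is named, an energy here is an electronic energy at ωB97M-V/def2-TZVP on geometries from B3LYP-D3(BJ)/def2-SVP in the gas phase, and a barrier is counted from the minimum at the reactant end of the path. Between its two ends the step has a reaction energy of -41.3 kcal/mol in electronic energy between the minima at the two ends of the path at ωB97M-V/def2-TZVP//B3LYP-D3(BJ)/def2-SVP in the gas phase. Two other functionals can be asked about the climb on the same structures. One of them yields a barrier in electronic energy above the minimum at the reactant end of the path at B3LYP-D3(BJ)/def2-SVP in the gas phase that comes to 40.9 kcal/mol. The second yields a barrier in electronic energy above the minimum at the reactant end of the path at M06-2X/def2-TZVP//B3LYP-D3(BJ)/def2-SVP in the gas phase that comes to 44.9 kcal/mol. The reference method of this answer comes out with a barrier in electronic energy above the minimum at the reactant end of the path at ωB97M-V/def2-TZVP//B3LYP-D3(BJ)/def2-SVP in the gas phase that comes to 42.6 kcal/mol. For the height, the blind forecast of 22.0 kcal/mol for the barrier in electronic energy above the minimum at the reactant end of the path at ωB97M-V/def2-TZVP//B3LYP-D3(BJ)/def2-SVP in the gas phase lies 20.6 kcal/mol under the calculated value.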